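Let us begin with what the two paths share. We have one nitrone, `C/[N+:2]([O-:1])=[CH:4]/C1CC1`, and one alkyne, `COC(=O)OC[C:3]#[CH:5]`, on the board. In the nitrone, O1 carries the negative formal charge and N2 the positive one. N2 also bears a methyl group and is double-bonded to C4, and C4 carries a hydrogen and the cyclopropyl ring. In the alkyne, C3 is the substituted carbon, bearing the methylene arm that leads to the methyl carbonate, and C5 is the terminal carbon with its hydrogen. Each path must join O1 to one alkyne carbon and C4 to the other. Each product holds a five-membered ring with N2 and O1 as neighbours. C4-N2 drops to a single bond, and C3 and C5 stay joined in the ring by a double bond.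

Here the fork opens. One way is `C/[N+:2]([O-:1])=[CH:4]/C1CC1.COC(=O)OC[C:3]#[CH:5]>>COC(=O)OC[C:3]1=[CH:5][O:1][N:2](C)[C@@H:4]1C1CC1`: C4-C3 forms and O1-C5 forms. The other way is `C/[N+:2]([O-:1])=[CH:4]/C1CC1.COC(=O)OC[C:3]#[CH:5]>>COC(=O)OC[C:3]1=[CH:5][C@H:4](C2CC2)[N:2](C)[O:1]1`: C4-C5 forms and O1-C3 forms. C3, with its carbonate arm, ends up bonded to C4 in one product and to O1 in the other.

We will want bond orders for what comes next, and the bond orders are of Wiberg's kind, in the IAO basis, at B3LYP-D3(BJ)/def2-SVP. Now let us write our questions on the board. How long is each new bond at its transition state, and how far has it come? How high does each transition state stand?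

Take the pairing of C4 with C3. The reacting atoms form a ring of five at the saddle point, and the optimised structure has C4-C3 at 2.25 Å and O1-C5 at 2.05 Å at the transition state of the substituted carbon at carbon path. In the bond orders, C4-C3 stands at 31% of its change in bond order, and O1-C5 stands at 30% of its change in bond order.

Now we turn to the pairing of C4 with C5, again with five reacting atoms in the ring at the saddle point. Here the optimised structure has C4-C5 at 2.16 Å and O1-C3 at 2.14 Å at the transition state of the substituted carbon at oxygen path. In the bond orders, C4-C5 stands at 36% of its change in bond order, and O1-C3 stands at 28% of its change in bond order.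

That brings us to the heights, and we need a convention for them: unless something else is named, barriers are counted from the separated molecules and given in electronic energy, in the gas phase, at ωB97M-V/def2-TZVP//B3LYP-D3(BJ)/def2-SVP. For our two saddle points, going from the substituted carbon at oxygen path to the substituted carbon at carbon path raises the barrier in electronic energy above the separated molecules at ωB97M-V/def2-TZVP//B3LYP-D3(BJ)/def2-SVP in the gas phase by 1.7 kcal/mol, from 9.9 kcal/mol to 11.6 kcal/mol. On the fork we drew at the start, the substituted carbon at oxygen path is favoured over the substituted carbon at carbon path, of the paths computed.

Where do these saddle points stand along the way from the starting molecules to the ring? In the calculation, the transition state is early in both paths. Do the two new bonds keep pace on the path that joins C4 to C3? C4-C3 and O1-C5 are about equally far along at the transition state of the substituted carbon at carbon path.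

What about the two ends of the paths, the products themselves? Here the reaction energy in electronic energy between the separate, relaxed molecules of the two sides at ωB97M-V/def2-TZVP//B3LYP-D3(BJ)/def2-SVP in the gas phase on the substituted carbon at oxygen path, -52.7 kcal/mol, and that on the substituted carbon at carbon path, -53.0 kcal/mol, are about the same.

One more line goes on the board, from the method that supplied the geometries: the barrier in electronic energy above the separated molecules at B3LYP-D3(BJ)/def2-SVP in the gas phase on the substituted carbon at carbon path, 6.7 kcal/mol, is higher than that on the substituted carbon at oxygen path, 5.3 kcal/mol.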